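`C=C[C:4]#[N+:1][O-:5].C=CCN1C(=O)[CH:8]=[CH:7]C1=O`

Two bonds have to be made: C4-C8 forms and O5-C7 forms. Nothing is broken outright. In `C=C[C:4]#[N+:1][O-:5]` C4 is drawn with a triple bond to N1, and N1 carries the oxide oxygen O5. In `C=CCN1C(=O)[CH:8]=[CH:7]C1=O` C8 and C7 are the two ring carbons joined by a double bond, each next to a carbonyl group. In the product `C=CCN1C(=O)[C@H:8]2[C:4](C=C)=[N:1][O:5][C@H:7]2C1=O` C4-N1 drops to a double bond, and C8-C7 drops to a single bond. At the saddle point the reacting atoms C4, N1, O5, C7 and C8 form a ring of five atoms. The saddle point and the minima on both sides were optimised at B3LYP-D3(BJ)/def2-SVP in the gas phase; each further level is a single point on those structures.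

What has to be known before any barrier can be quoted? The convention: unless something else is named, an energy here is an electronic energy at B3LYP-D3(BJ)/def2-SVP in the gas phase, and a barrier is counted from the separated molecules.

How far does the number depend on the level that is named with it? That question is taken one level at a time, starting from the geometry's own. What does B3LYP/6-31G(d) do to the barrier? Here going from B3LYP-D3(BJ)/def2-SVP to B3LYP/6-31G(d)//B3LYP-D3(BJ)/def2-SVP, in electronic energy in the gas phase, raises the barrier, counted from the separated molecules, by 7.9 kcal/mol. What does M06-2X/6-31G(d) do to it? In this case going from B3LYP-D3(BJ)/def2-SVP to M06-2X/6-31G(d)//B3LYP-D3(BJ)/def2-SVP, in electronic energy in the gas phase, raises the barrier, counted from the separated molecules, by 4.5 kcal/mol. And M06-2X/def2-TZVP? In that case going from B3LYP-D3(BJ)/def2-SVP to M06-2X/def2-TZVP//B3LYP-D3(BJ)/def2-SVP, in electronic energy in the gas phase, raises the barrier, counted from the separated molecules, by 9.2 kcal/mol. Two levels remain to be asked about. For the one, going from B3LYP-D3(BJ)/def2-SVP to PBE0-D3(BJ)/def2-SVP//B3LYP-D3(BJ)/def2-SVP, in electronic energy in the gas phase, moves the barrier, counted from the separated molecules, by 0.1 kcal/mol, which counts as about the same. For the other, going from B3LYP-D3(BJ)/def2-SVP to PBE0-D3(BJ)/def2-TZVP//B3LYP-D3(BJ)/def2-SVP, in electronic energy in the gas phase, raises the barrier, counted from the separated molecules, by 3.8 kcal/mol.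

A shift is only a difference, and a sceptic wants the heights themselves, each tied to its level. How high is the saddle point at each of them? In the same order of levels, with the saddle point and the minima on both sides kept as optimised at B3LYP-D3(BJ)/def2-SVP, the barrier in electronic energy above the separated molecules in the gas phase comes to 1.3 kcal/mol at B3LYP-D3(BJ)/def2-SVP, 9.2 kcal/mol at B3LYP/6-31G(d), 5.8 kcal/mol at M06-2X/6-31G(d), 10.5 kcal/mol at M06-2X/def2-TZVP, 1.4 kcal/mol at PBE0-D3(BJ)/def2-SVP and 5.1 kcal/mol at PBE0-D3(BJ)/def2-TZVP.

The other thing to ask is how much energy separates the two sides of the step, the two molecules and the bicyclic product. At the geometry's own level the calculation finds a reaction energy in electronic energy between the separate, relaxed molecules of the two sides at B3LYP-D3(BJ)/def2-SVP in the gas phase that comes to -45.2 kcal/mol. The next single point yields a reaction energy in electronic energy between the separate, relaxed molecules of the two sides at B3LYP/6-31G(d)//B3LYP-D3(BJ)/def2-SVP in the gas phase that comes to -40.3 kcal/mol. After it there is a reaction energy in electronic energy between the separate, relaxed molecules of the two sides at M06-2X/6-31G(d)//B3LYP-D3(BJ)/def2-SVP in the gas phase that comes to -54.0 kcal/mol, and then a reaction energy in electronic energy between the separate, relaxed molecules of the two sides at M06-2X/def2-TZVP//B3LYP-D3(BJ)/def2-SVP in the gas phase that comes to -46.9 kcal/mol. The two remaining computed values are a reaction energy in electronic energy between the separate, relaxed molecules of the two sides at PBE0-D3(BJ)/def2-SVP//B3LYP-D3(BJ)/def2-SVP in the gas phase that comes to -51.6 kcal/mol, and then a reaction energy in electronic energy between the separate, relaxed molecules of the two sides at PBE0-D3(BJ)/def2-TZVP//B3LYP-D3(BJ)/def2-SVP in the gas phase that comes to -48.2 kcal/mol.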